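`CC(C)(C)[C:8]#[N+:3][N-:2]C.N#CC[CH:7]=[CH2:1]`

Two bonds have to be made, C8-C1 and N2-C7, in the step `CC(C)(C)[C:8]#[N+:3][N-:2]C.N#CC[CH:7]=[CH2:1]>>CC(C)(C)[C:8]1=[N:3][N:2](C)[C@@H:7](CC#N)[CH2:1]1`. No bond is drawn as breaking outright, yet two drawn bonds change: C1-C7 drops to a single bond, and C8-N3 is drawn triple in `C[N-:2][N+:3]#[C:8]C(C)(C)C` and double in `C[N:2]1[N:3]=[C:8](C(C)(C)C)[CH2:1][C@@H:7]1CC#N`. In the first partner, C8 carries the tert-butyl group, N3 a formal plus charge, and N2 the methyl group and a formal minus charge. In `[CH2:1]=[CH:7]CC#N`, C7 carries the cyanomethyl group and C1 is the methylene end. The product has a ring of five atoms: C8, N3, N2, C7 and C1.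

As drawn, from left to right, this step is a 1,3-dipolar cycloaddition of a nitrile imine to an alkene.

How high is the climb to the saddle point where these bonds are being made? Does that height stay put as the kind of energy changes? And does it stay put when the count starts from the complex of the two partners?

The setting, unless another is named: electronic energy, ωB97M-V/def2-TZVP//B3LYP-D3(BJ)/def2-SVP, the gas phase, with a barrier measured from the separated molecules. The calculation arrives at a barrier of 2.7 kcal/mol above the separated molecules, in electronic energy at ωB97M-V/def2-TZVP//B3LYP-D3(BJ)/def2-SVP in the gas phase. The next kind of energy along gives a barrier of 3.9 kcal/mol above the separated molecules, in electronic energy with zero-point energy at ωB97M-V/def2-TZVP//B3LYP-D3(BJ)/def2-SVP in the gas phase.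

The enthalpy of activation is the heat taken up at constant pressure in going from the starting molecules to the saddle point. For this step the saddle point stands at a barrier of 3.3 kcal/mol above the separated molecules, in enthalpy at ωB97M-V/def2-TZVP//B3LYP-D3(BJ)/def2-SVP in the gas phase.

Free energy is the next kind, and it puts the step at a barrier of 17.1 kcal/mol above the separated molecules, in free energy (harmonic, 1 atm) at ωB97M-V/def2-TZVP//B3LYP-D3(BJ)/def2-SVP in the gas phase. The barrier, counted from the separated molecules, rises by 14.4 kcal/mol when free energy (harmonic, 1 atm) takes the place of electronic energy at B3LYP-D3(BJ)/def2-SVP in the gas phase. The treatment of the low modes comes next and brings a barrier of 17.8 kcal/mol above the separated molecules, in free energy (low modes after Grimme, 1 atm) at ωB97M-V/def2-TZVP//B3LYP-D3(BJ)/def2-SVP in the gas phase. The standard state is the final thing to change, and the harmonic treatment then yields a barrier of 15.2 kcal/mol above the separated molecules, in free energy (harmonic, 1 M) at ωB97M-V/def2-TZVP//B3LYP-D3(BJ)/def2-SVP in the gas phase. With the low modes treated as before, the step shows a barrier of 15.9 kcal/mol above the separated molecules, in free energy (low modes after Grimme, 1 M) at ωB97M-V/def2-TZVP//B3LYP-D3(BJ)/def2-SVP in the gas phase.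

From where is the barrier counted? The reactant end of the path is a minimum of its own, the complex that the two partners form. Starting from that point, the step has a barrier of 8.9 kcal/mol above the complex of the two partners, in electronic energy at ωB97M-V/def2-TZVP//B3LYP-D3(BJ)/def2-SVP in the gas phase. Counted from the complex of the two partners the barrier in electronic energy at B3LYP-D3(BJ)/def2-SVP in the gas phase is 8.0 kcal/mol higher than counted from the separated molecules. The depth of the complex is no sharp number here: in a double-zeta basis close partners borrow each other's basis functions, and that lowers both the complex and the transition state by a few kcal/mol against the separated molecules. The same starting point in free energy gives a barrier of 12.3 kcal/mol above the complex of the two partners, in free energy (harmonic, 1 M) at ωB97M-V/def2-TZVP//B3LYP-D3(BJ)/def2-SVP in the gas phase.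

Where does the step lead? The step has a reaction energy that comes to -65.0 kcal/mol between the minima at the two ends of the path, in electronic energy at ωB97M-V/def2-TZVP//B3LYP-D3(BJ)/def2-SVP in the gas phase. The same path shows a reaction energy that comes to -59.0 kcal/mol between the minima at the two ends of the path, in electronic energy at B3LYP-D3(BJ)/def2-SVP in the gas phase.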